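Two groups mark the ends of the three-carbon chain in this step, a dimethylboryl group on one terminal carbon and a trifluoromethoxy group on the other: `C[B:7](C)[CH2:3]/[CH:8]=[CH:4]/OC(F)(F)F>>C[B:7](C)[C@H:4](OC(F)(F)F)[CH:8]=[CH2:3]`.

As drawn, from left to right, this step is a 1,3-borotropic shift of an allylboron compound.

In the reactant, the boron atom B7 carries two methyl groups and is bonded to the methylene carbon C3. C3 is bonded in turn to C8, a carbon with one hydrogen, and C8 is joined by a double bond to C4. C4 carries one hydrogen and the oxygen of the trifluoromethoxy group, and the double bond is drawn with C3 and that oxygen trans to each other. B7 has three bonds to carbon, and neither structure carries a formal charge. The two structures are isomers: the two methyl groups remain on boron, the oxygen remains on C4, and every hydrogen remains on its carbon. The changes lie in the chain and at boron. B7-C4 forms, and B7-C3 breaks. C3-C8 rises to a double bond, and C8-C4 drops to a single bond. In the product, C3 is a terminal methylene carbon doubly bonded to C8. C4 now bears boron, oxygen, hydrogen and C8, four different substituents, and it is drawn as a stereocentre with a single configuration.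

The geometries come from B3LYP-D3(BJ)/def2-SVP; the barriers, electronic energies in the gas phase, count from the reactant at its lowest located minimum. The barrier of this step: 15.7 kcal/mol at B3LYP-D3(BJ)/def2-SVP; 18.4 kcal/mol at B3LYP-D3(BJ)/def2-TZVP; the move, +2.7 kcal/mol. Eight of ten of the 131 steps of its class computed alike show a move between +1.6 kcal/mol and +3.0 kcal/mol, with a median of +2.1 kcal/mol: this step lies inside that span. A next step of this class computed alike: its barrier at B3LYP-D3(BJ)/def2-SVP plus the class's median, give or take 0.9 kcal/mol, is what to expect at B3LYP-D3(BJ)/def2-TZVP: it held in eight of ten or more of these steps. For this step too the sum came within the allowance: 17.8 kcal/mol, 0.6 kcal/mol from its barrier at B3LYP-D3(BJ)/def2-TZVP; without the median added the miss is 2.7 kcal/mol; this step is itself among the 131 steps counted.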